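The bonds to be made in `[N-:6]=[N+:4]=[O:5].COC(OC)/[CH:2]=[CH:1]\C>>COC(OC)[C@H:2]1[N:6]=[N:4][O:5][C@H:1]1C` are O5-C1 and N6-C2. The step drawn here, read from left to right, is a 1,3-dipolar cycloaddition of nitrous oxide to an alkene.

The terminal oxygen O5 of the three-atom partner goes to C1, the alkene carbon that bears the methyl group. The terminal nitrogen N6 goes to C2, the alkene carbon that bears the dimethoxymethyl group. No bond of either reactant breaks outright in the drawing. O5-N4 drops to a single bond, and C1-C2 drops to a single bond. In the reactant, N4 carries a formal positive charge and N6 a formal negative one; the drawn product carries neither. At the saddle point the reacting atoms C1, C2, N6, N4 and O5 form a ring of five atoms.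

The saddle point and the minima on both sides were optimised at B3LYP-D3(BJ)/def2-SVP, and every other level named here is a single point on those geometries. Two questions are open. What barrier does each level assign to this one saddle point? And how far does each single point stand from the geometry's own level?

For all that comes next, the level is B3LYP-D3(BJ)/def2-SVP in the gas phase, the energies are given in electronic energy and a barrier is counted from the separated molecules, unless something else is named. On the optimised structures the calculation finds a barrier of 21.6 kcal/mol in electronic energy above the separated molecules at B3LYP-D3(BJ)/def2-SVP in the gas phase. A single point on those structures yields a barrier of 25.6 kcal/mol in electronic energy above the separated molecules at B3LYP/6-31G(d)//B3LYP-D3(BJ)/def2-SVP in the gas phase. Moving to a different functional, the next single point returns a barrier of 22.2 kcal/mol in electronic energy above the separated molecules at PBE0-D3(BJ)/def2-SVP//B3LYP-D3(BJ)/def2-SVP in the gas phase. The third single point brings in a third functional and comes to a barrier of 26.3 kcal/mol in electronic energy above the separated molecules at ωB97X-D/6-311+G(d,p)//B3LYP-D3(BJ)/def2-SVP in the gas phase. The fourth keeps that functional, changes the basis set and comes to a barrier of 29.7 kcal/mol in electronic energy above the separated molecules at ωB97X-D/def2-TZVP//B3LYP-D3(BJ)/def2-SVP in the gas phase.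

Now the reaction energies, taken in the same sequence of levels. The optimised minima give a -10.7 kcal/mol reaction energy in electronic energy between the separate, relaxed molecules of the two sides at B3LYP-D3(BJ)/def2-SVP in the gas phase. The opening single point assigns the step a -9.6 kcal/mol reaction energy in electronic energy between the separate, relaxed molecules of the two sides at B3LYP/6-31G(d)//B3LYP-D3(BJ)/def2-SVP in the gas phase. The second assigns it a -15.3 kcal/mol reaction energy in electronic energy between the separate, relaxed molecules of the two sides at PBE0-D3(BJ)/def2-SVP//B3LYP-D3(BJ)/def2-SVP in the gas phase. The third comes to a -13.1 kcal/mol reaction energy in electronic energy between the separate, relaxed molecules of the two sides at ωB97X-D/6-311+G(d,p)//B3LYP-D3(BJ)/def2-SVP in the gas phase. The fourth comes to a -10.2 kcal/mol reaction energy in electronic energy between the separate, relaxed molecules of the two sides at ωB97X-D/def2-TZVP//B3LYP-D3(BJ)/def2-SVP in the gas phase.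

That leaves the distance of each barrier from the value of the geometry's own level, again in the same sequence. For the opening single point, in electronic energy in the gas phase, the change from B3LYP-D3(BJ)/def2-SVP to B3LYP/6-31G(d)//B3LYP-D3(BJ)/def2-SVP raises the barrier, counted from the separated molecules, by 4.0 kcal/mol. For the second, in electronic energy in the gas phase, the change from B3LYP-D3(BJ)/def2-SVP to PBE0-D3(BJ)/def2-SVP//B3LYP-D3(BJ)/def2-SVP moves the barrier, counted from the separated molecules, by 0.6 kcal/mol: the two values count as about the same. For the third, in electronic energy in the gas phase, the change from B3LYP-D3(BJ)/def2-SVP to ωB97X-D/6-311+G(d,p)//B3LYP-D3(BJ)/def2-SVP raises the barrier, counted from the separated molecules, by 4.7 kcal/mol. For the fourth, in electronic energy in the gas phase, the change from B3LYP-D3(BJ)/def2-SVP to ωB97X-D/def2-TZVP//B3LYP-D3(BJ)/def2-SVP raises the barrier, counted from the separated molecules, by 8.1 kcal/mol.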